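Notes to self on the ring closure of `C/[CH:6]=[C:2](O)/[CH:3]=[CH:8]/N` to `C[CH:6]1[C:2](O)=[CH:3][CH:8]1N`.

Start with what sits where. The reacting atoms are a chain of four carbons: C6, C2, C3, C8. C6 is one end and carries a methyl group and a hydrogen. C2 is the inner carbon next to it and carries the hydroxyl group. C3 is the other inner carbon and has only a hydrogen. C8 is the other end and carries the amino group and a hydrogen. In the reactant the chain is drawn double, single, double. In the product the two ends are joined, so the four carbons make a four-membered ring, and the methyl-bearing and amino-bearing carbons are neighbours in it.

Bond by bond, as drawn. C8-C6 forms, and it is the only new bond. C2-C6 drops to a single bond. C2-C3 rises to a double bond. C3-C8 drops to a single bond. The hydroxyl group therefore still sits on a double-bonded carbon in the product, only with the double bond on its other side. The amino group ends up on a saturated ring carbon. The reacting atoms at the transition state are the same four, in a ring.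

Questions to carry along the path. How many stages does the path have? Where along it does the transition state lie? How high is the climb? How long is C8-C6 at each end of the stretch in which the bonds change?

Conventions, so I do not mix things up later: by bond order is meant the Wiberg bond order in the IAO basis, by charge the IAO charge. For the energies, barriers are counted from the minimum at the reactant end of the path; unless something else is named they are given in electronic energy, in the gas phase, at B3LYP-D3(BJ)/def2-SVP.

On the number of stages, the calculation gives that the path has a single stage.

Now walk it from the reactant end, watching the distance between the two chain ends. According to the calculation, at 1% of the stretch of the path in which the bonds change the electronic energy at B3LYP-D3(BJ)/def2-SVP in the gas phase is 15.5 kcal/mol above the minimum at the reactant end of the path, with C8-C6 at 2.63 Å (bond order 0.11).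

Next thing to look for is the top of the profile and what the new bond looks like there. The calculation finds that at 58% of that stretch the energy is 33.8 kcal/mol, with C8-C6 at 2.15 Å (bond order 0.51). On position, judged by how far the bond changes have come, the transition state is central. For the new bond itself, C8-C6 reaches half of its change at 57% of the stretch of the path in which the bonds change.

The climb comes out as a 33.8 kcal/mol barrier in electronic energy above the minimum at the reactant end of the path at B3LYP-D3(BJ)/def2-SVP in the gas phase. Single points on the same geometries give a 34.4 kcal/mol barrier in electronic energy above the minimum at the reactant end of the path at ωB97M-V/def2-TZVP//B3LYP-D3(BJ)/def2-SVP in the gas phase.

Last stop is the product end of the stretch, where the thing to check is the ring bond between the methyl-bearing and amino-bearing carbons. The calculation gives that at 100% of the stretch of the path in which the bonds change the electronic energy at B3LYP-D3(BJ)/def2-SVP in the gas phase is 19.6 kcal/mol above the minimum at the reactant end of the path, with C8-C6 at 1.68 Å (bond order 0.88).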